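Two bonds have to be made in `CC(C)/[CH:5]=[S+:2]/[O-:6].COC(=O)[CH:4]=[CH2:8]>>COC(=O)[C@@H:4]1[O:6][S:2][C@H:5](C(C)C)[CH2:8]1`: C5-C8 and O6-C4. In the same step C5-S2 drops to a single bond and C8-C4 drops to a single bond.

The step drawn here, read from left to right, is a 1,3-dipolar cycloaddition of a sulfine (a thiocarbonyl oxide) to an alkene.

What does the sulfine bring? Its structure is `CC(C)/[CH:5]=[S+:2]/[O-:6]`. C5 carries one hydrogen and an isopropyl group and is joined to S2 by a double bond. S2 carries the formal positive charge and is joined by a single bond to O6, which carries the formal negative charge. The three atoms C5, S2 and O6 form an open chain, with C5 and O6 at its two ends.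

What does the alkene bring? It is methyl acrylate, `COC(=O)[CH:4]=[CH2:8]`. C8 is a terminal methylene carbon with two hydrogens. C4 carries one hydrogen and the methyl ester group, attached through the carbonyl carbon of the ester.

Which end goes to which? The new bond C5-C8 links the methylene end of the alkene to the carbon of the sulfine, and the new bond O6-C4 links the oxygen of the sulfine to the alkene carbon that carries the ester group. No bond inside the ester group or the isopropyl group changes.

What shape does the saddle point have? There the reacting atoms form a ring of five atoms, and the transition state is endo, with the ester carbonyl group s-cis to the reacting double bond of the alkene.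

What is new in the product, `COC(=O)[C@@H:4]1[O:6][S:2][C@H:5](C(C)C)[CH2:8]1`? It has a saturated ring of five atoms, with O6 and S2 side by side in it. C4 now bears O6 and the ester group, C5 bears S2, C8 and the isopropyl group, and the drawn formal charges are gone. C4 and C5 are stereocentres as drawn.

Counted from the separated molecules: electronic energies, gas phase, geometries from B3LYP-D3(BJ)/def2-SVP throughout.

This step's barrier is 3.0 kcal/mol at B3LYP-D3(BJ)/def2-SVP and 12.6 kcal/mol at B3LYP-D3(BJ)/def2-TZVP: it moves by +9.6 kcal/mol.

That move has a median of +9.3 kcal/mol in its class (435 steps computed alike) and runs from +7.8 kcal/mol to +11.0 kcal/mol in eight of ten: this step lies inside that span.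

A next step of this class computed alike: its barrier at B3LYP-D3(BJ)/def2-SVP plus the class's median, give or take 1.7 kcal/mol, is what to expect at B3LYP-D3(BJ)/def2-TZVP: it held in eight of ten or more of these steps.

On this step itself 3.0 kcal/mol with the median added gives 12.3 kcal/mol, 0.3 kcal/mol from the 12.6 kcal/mol at B3LYP-D3(BJ)/def2-TZVP: within that allowance; with nothing added the two barriers lie 9.6 kcal/mol apart; this step is one of the 435 steps counted.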